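Let us put the step on the board: `Fc1ccccc1C[C:1]#[CH:7].C1CO[BH:2]O1>>Fc1ccccc1C/[CH:1]=[CH:7]/[B:2]1OCCO1`. We start at the alkyne end. C7 is the terminal carbon and carries its own hydrogen. C1 is the inner carbon and carries a methylene group, and that methylene links it to a benzene ring with a fluorine on the ring carbon next door. B2 carries H2 and two oxygens, and a two-carbon bridge joins those oxygens. Partner A is `[CH:7]#[C:1]Cc1ccccc1F`, which bears C1 and C7, and partner B is `[BH:2]1OCCO1`, which bears B2 and H2. As drawn, from left to right, this step is a hydroboration of an alkyne by a free monomeric borane, boron and hydrogen adding to one side over four centres.

Two bonds form, C7-B2 and C1-H2, and B2-H2 breaks. The drawing settles the placing: B2 ends on C7 and H2 ends on C1. Between C1 and C7 stands a triple bond in partner A and a double bond in the product.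

What does the saddle point look like? The optimised structure has lengths of 1.74 Å for C7-B2 and 1.71 Å for C1-H2 and 1.27 Å for B2-H2 at the transition state. The ends of the path give the scale, with B2-H2 at 1.20 Å at the reactant end of the path, C7-B2 at 1.55 Å at the product end of the path and C1-H2 at 1.10 Å.

Next we want a measure of each bond's progress, and by bond order is meant the Wiberg bond order in the IAO basis, by charge the IAO charge, at B3LYP-D3(BJ)/def2-SVP. Does one new bond run ahead of the other? At the transition state, C7-B2 is further along than C1-H2, because the bond order of C1-H2 at the transition state, 0.16, is smaller than that of C7-B2, 0.56. In terms of progress, C7-B2 has made 55% of its change in bond order at the transition state, and C1-H2 has made 18% of its change in bond order. The bond being given up comes next: B2-H2 has made 30% of its change in bond order. Where does that place the saddle point between the two ends? The three forming and breaking bonds have made 34% of their change in bond order on average, and the saddle point is early. Is there any pause on the way? Along the path the bonds change in one stage.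

Now the electrons. Which pair of frontier orbitals lies closer? The gap from the HOMO of partner B to the LUMO of partner A at B3LYP-D3(BJ)/def2-SVP, 7.1 eV, is smaller than the gap from the HOMO of partner A to the LUMO of partner B at B3LYP-D3(BJ)/def2-SVP, 7.7 eV. And which way has charge actually moved at the saddle point? Partner A has given up 0.23 e of charge at the transition state, and partner B has taken up 0.23 e of charge at the transition state.

That leaves the energies. Here the level is ωB97M-V/def2-TZVP//B3LYP-D3(BJ)/def2-SVP in the gas phase, energies are told in electronic energy and a barrier is measured from the complex of the two partners, save where something else is named. How high is the climb to this saddle point? The calculation gives a barrier of 37.6 kcal/mol above the complex of the two partners, in electronic energy at ωB97M-V/def2-TZVP//B3LYP-D3(BJ)/def2-SVP in the gas phase. And where does the step end? The path closes with a reaction energy of -43.8 kcal/mol between the minima at the two ends of the path, in electronic energy at ωB97M-V/def2-TZVP//B3LYP-D3(BJ)/def2-SVP in the gas phase.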